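`C[C:3](=[O:4])[O:2][C@@H:1](c1ccoc1)[CH3:5]`

As drawn, C1 carries a furan ring, the methyl carbon C5, one hydrogen and the ester oxygen O2, while C3, the carbonyl carbon of an acetate group, carries O2, O4 and a methyl group: `C[C:3](=[O:4])[O:2][C@@H:1](c1ccoc1)[CH3:5]>>C[C:3]([OH:4])=[O:2].c1cc([CH:1]=[CH2:5])co1`. As drawn, from left to right, this step is an ester pyrolysis (syn elimination of an acid from a carboxylic or carbonic ester). The furan is a five-membered ring with one ring oxygen, and it is joined to C1 through a ring carbon that has no bond to that oxygen. C5 holds three hydrogens, and the one that reacts is H5. Two molecules stand on the product side. One is acetic acid, in which O4 carries the former H5 and O2 is the carbonyl oxygen. The other is a furan bearing a vinyl group, in which C1 and C5 are the two alkene carbons and C5 is the terminal methylene. H5 leaves C5 and passes to O4: H5-C5 breaks and H5-O4 is the new bond. C1-O2 also breaks, parting the acetate unit from C1. C5-C1 rises to a double bond, O2-C3 rises to a double bond, and C3-O4 drops to a single bond. At the transition state, C1, O2, C3, O4, H5 and C5 form a ring of six atoms. C1 is a stereocentre in the ester, and the alkene has no stereocentre. Electronic energies in the gas phase are used throughout; reaction energies are differences between the separate, relaxed molecules of the two sides; both levels are run on one set of geometries, from B3LYP-D3(BJ)/def2-SVP. At B3LYP/def2-SVP this step's reaction energy is 14.1 kcal/mol; at B3LYP-D3(BJ)/def2-SVP it is 18.8 kcal/mol: the reaction energy shifts by +4.7 kcal/mol. For this class (220 counted steps), the median shift is +4.8 kcal/mol and eight of ten fall between +3.9 kcal/mol and +6.5 kcal/mol; this step is among those counted and lies inside that span. Given a further step of the class, add 4.8 kcal/mol to the value at B3LYP/def2-SVP, and the result estimates that step's reaction energy at B3LYP-D3(BJ)/def2-SVP; 1.7 kcal/mol is the margin, that span's farthest reach from its median; the margin is on the shift between the two levels alone, not on how accurate either level is. Applied to this step, the rule turns 14.1 kcal/mol into 18.9 kcal/mol (plus 4.8 kcal/mol), where B3LYP-D3(BJ)/def2-SVP gives 18.8 kcal/mol, 0.1 kcal/mol away, inside the margin.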